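On the board we have two molecules before anything changes: a ketene whose terminal carbon bears an ethyl and a methyl group, and a three-membered ring with one double bond and a methyl group on it.

`CC[C:1](C)=[C:9]=O.C[C:2]1=[CH:7]C1>>CC[C@:1]1(C)[C:9](=O)[C@H:7]2C[C@@:2]12C`

Two bonds form, C1-C2 and C9-C7, and a four-membered ring closes onto the small one. Partner A is `CC[C:1](C)=[C:9]=O`, which bears C1 and C9, and partner B is `C[C:2]1=[CH:7]C1`, which bears C2 and C7. We keep in mind that the reactant end of the path is one complex in which the two partners lie side by side.

Bond by bond, the Wiberg order (IAO basis, at B3LYP-D3(BJ)/def2-SVP) at the reactant end of the path, then at the transition state, then at the product end: C1-C2 0.00, 0.11, 0.94; C9-C7 0.00, 0.47, 1.01; C1-C9 1.70, 1.52, 0.91; C7-C2 1.89, 1.39, 0.88.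

C9 is the ketene's central carbon, next to the oxygen, and C7 is the ring's alkene carbon that bears a hydrogen; C1 and C2 are the two carbons with methyl groups, and among the bonds that form or break the one furthest along at the transition state is C9-C7, which forms, at 47% of its change in bond order; the one least far along is C1-C2, which forms, at 12%. Partner A is drawn with its oxygen, C9 and C1 in a cumulated chain, and to reach its shape at the transition state partner A needs 26.9 kcal/mol of electronic energy and partner B 9.3 kcal/mol at B3LYP-D3(BJ)/def2-SVP in the gas phase: the larger part of the distortion is partner A's. Against that cost we set an electronic interaction energy of -17.2 kcal/mol between the two distorted partners at the transition state at B3LYP-D3(BJ)/def2-SVP in the gas phase.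

Atom by atom, the IAO charge, at B3LYP-D3(BJ)/def2-SVP, in e at the reactant end of the path, the transition state, the product end: C1 -0.19, -0.12, -0.01; C9 0.40, 0.30, 0.37; C7 -0.18, -0.16, -0.20; C2 0.04, 0.14, 0.04.

C2, the methyl-bearing alkene carbon of the three-membered ring, is what we look at now: C2 is more positive at the transition state than at either end of the path: by 0.10 e than at the reactant end, by 0.10 e than at the product end. For the carbonyl carbon of the ketene, the calculation finds that among the labelled atoms C9 has become more negative by 0.10 e on the way to the transition state, more than any other.

Added up over the changing bonds that end at one atom, the Wiberg orders at the reactant end of the path, at the transition state and at the product end come to: C2 (C1-C2 and C7-C2): 1.89, 1.50, 1.82, lowest at the transition state; C9 (C9-C7 and C1-C9): 1.70, 1.99, 1.92, at the transition state neither lowest nor highest by as much as 0.10.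

Lowest at the transition state, by 0.10 or more against both ends, in 84, neither lowest nor highest by that much in 15, highest in 1: that is how the sum of the orders of an atom's changing bonds stands in every 100 labelled carbon and hydrogen atoms, in the steps computed for this set as this one was, that have two or more such bonds and are more positive at the transition state than at either end of the path; C2 is among the 84 with the lowest sum at the transition state.

For the closing of the four-membered ring from the ketene and the cyclopropene, the computed path shows a 24.1 kcal/mol barrier in electronic energy above the separated molecules at ωB97M-V/def2-TZVP//B3LYP-D3(BJ)/def2-SVP in the gas phase.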